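`CC/[CH:6]=[N+:3](/C)[O-:7].COC[CH:8]=[CH2:9]`

The question is what happens to the barrier of this endo cycloaddition when the group on C8 is changed from methoxymethyl to cyclopropyl.

The nitrone `CC/[CH:6]=[N+:3](/C)[O-:7]` bears an ethyl group on C6 and a methyl group on N3, and O7 is its other reacting end. Each alkene has a bare methylene end, C9, and a substituted carbon, C8: `COC[CH:8]=[CH2:9]` has a methoxymethyl group there and `C1CC1[CH:8]=[CH2:9]` a cyclopropyl group. The two reactions as drawn are `CC/[CH:6]=[N+:3](/C)[O-:7].COC[CH:8]=[CH2:9]>>CC[C@H:6]1[N:3](C)[O:7][CH2:9][C@@H:8]1COC` and `CC/[CH:6]=[N+:3](/C)[O-:7].C1CC1[CH:8]=[CH2:9]>>CC[C@H:6]1[N:3](C)[O:7][CH2:9][C@@H:8]1C1CC1`. C6-C8 forms and O7-C9 forms, and C6, N3, O7, C9 and C8 end up in a ring of five atoms. The group that varies sits directly on C8, an atom that takes a new bond. A ring carbon of the cyclopropyl group is bonded straight to C8, whereas in the methoxymethyl group a methylene stands between C8 and the ether oxygen.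

The forecaster reasoned that the cyclopropyl group would conjugate with the alkene and that part of this conjugation would be lost with C8 pyramidalizing. The forecaster expected that price in the cyclopropyl member alone. It thought the rigid ring on C8 would press against the nitrogen methyl and the ethyl group. The forecaster pictured the methoxymethyl chain as flexible and able to rotate away from the nitrone. The forecaster concluded that the methoxymethyl member would have the lower barrier and guessed a size for the gap.

Unless something else is named, barriers are counted from the separated molecules and given in electronic energy, in the gas phase, at ωB97M-V/def2-TZVP//B3LYP-D3(BJ)/def2-SVP. On the two members: the blind forecast that the methoxymethyl member would have the lower barrier holds: the barrier in electronic energy above the separated molecules at ωB97M-V/def2-TZVP//B3LYP-D3(BJ)/def2-SVP in the gas phase for the methoxymethyl member, 13.9 kcal/mol, is lower than that for the cyclopropyl member, 16.6 kcal/mol. As for the size of the gap, the blind forecast of 1.5 kcal/mol for the gap by which the methoxymethyl member would lie below the other, both barriers taken in electronic energy above the separated molecules at ωB97M-V/def2-TZVP//B3LYP-D3(BJ)/def2-SVP in the gas phase, came out 1.2 kcal/mol too small, which counts as a hit. Read from one member to the other, the barrier in electronic energy above the separated molecules at ωB97M-V/def2-TZVP//B3LYP-D3(BJ)/def2-SVP in the gas phase of the cyclopropyl member lies 2.7 kcal/mol above that of the methoxymethyl member.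

Now the two endo transition states. The atom to ask about is C8, which carries the group. Charges are IAO charges and bond orders are Wiberg bond orders in the IAO basis, at B3LYP-D3(BJ)/def2-SVP. The charge on C8 at the transition state of the methoxymethyl member, -0.20 e, is more negative than that at the transition state of the cyclopropyl member, -0.17 e. For the two new bonds and the other reacting atoms, the two members are about the same in the share of its change in bond order that C6-C8 has made, the share of its change in bond order that O7-C9 has made, the charge on C6, the charge on O7 and the charge on C9, all at the transition state. On the position along the path, the transition state is central in both members. At the end of the step, the reaction energy in electronic energy between the separate, relaxed molecules of the two sides at ωB97M-V/def2-TZVP//B3LYP-D3(BJ)/def2-SVP in the gas phase for the cyclopropyl member, -30.6 kcal/mol, is higher than that for the methoxymethyl member, -32.7 kcal/mol. A final comparison: the barrier in electronic energy above the separated molecules at B3LYP-D3(BJ)/def2-SVP in the gas phase for the cyclopropyl member, 11.7 kcal/mol, is higher than that for the methoxymethyl member, 8.6 kcal/mol.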